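Question: when `C[C:9](C)=[C:2](C)O` and `C[CH:6]=[O:8]` close to the oxetane `C[C@H]1O[C@](C)(O)C1(C)C`, how high is the barrier, how long are the two new bonds at the transition state, and where along the path does that transition state lie?

The forecaster thought at once of a formal two-plus-two addition of a carbon-carbon double bond across a carbon-oxygen double bond. It reasoned that a face-to-face closure of two such pi systems would be electronically disfavoured, so that the thermal path should be uneven in its two new bonds. The forecaster argued that the hydroxyl group on C2 should make C9 the electron-rich end of the enol. C6 was expected to be the electron-poor site of the aldehyde. An aldol-like approach of C9 to C6 was therefore expected to open the event, with negative charge expected on O8 and cation character expected on C2. The forecaster assumed that the hydroxyl group would stabilise that cation character. The bond from C2 to O8 was expected to close once the carbon-carbon bond was largely in place. On the energy, the forecaster reasoned that the absence of any acid or metal to activate the aldehyde should make the process costly in the gas phase. It thought that the two methyl groups on C9 and the small ring would add to the cost. On the geometry, the forecaster pictured the carbon-carbon contact as the more developed one, and it expected the carbon-oxygen contact to stay long. Averaged over both bonds, the forecaster judged that the structure should sit midway between the partners and the ring.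

Now the calculation. For the names, partner A is `C[C:9](C)=[C:2](C)O`, which bears C2 and C9, and partner B is `C[CH:6]=[O:8]`, which bears C6 and O8. The reacting atoms C9, C6, O8 and C2 make up a ring of four atoms at the saddle point. The optimised structure has C9-C6 at 1.74 Å at the transition state. On this carbon-carbon distance, the forecast of 2.05 Å for C9-C6 was 0.31 Å too long. Across the ring lies C2-O8 at 2.30 Å. The forecast of 2.50 Å for C2-O8 was 0.20 Å too long.

A word on definitions comes next: the charges are IAO charges and the bond orders are of Wiberg's kind, in the IAO basis, at B3LYP-D3(BJ)/def2-SVP. By that measure, C9-C6 has covered 70% of the way to its product bond order at the transition state, while C2-O8 has covered 24% of the way to its product bond order. Over the pair, the two forming bonds have made 47% of their change in bond order on average. As to the place of the saddle point on the path, the blind forecast that the transition state would be central holds: this is a central transition state.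

The energy remains, and its convention is this: barriers are counted from the complex of the two partners; unless something else is named they are given in electronic energy, in the gas phase, at ωB97M-V/def2-TZVP//B3LYP-D3(BJ)/def2-SVP. The climb to the saddle point is found as a barrier in electronic energy above the complex of the two partners at ωB97M-V/def2-TZVP//B3LYP-D3(BJ)/def2-SVP in the gas phase that comes to 42.6 kcal/mol. Set against this value, the blind forecast of 38.0 kcal/mol for the barrier in electronic energy above the complex of the two partners at ωB97M-V/def2-TZVP//B3LYP-D3(BJ)/def2-SVP in the gas phase was 4.6 kcal/mol too low.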